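`CC(C)(C)[CH2:6][CH2:9][N+:7](C)(C)[O-:1]`

A tert-butyl group sits on C6 and a positively charged nitrogen, N7, sits on the neighbouring methylene carbon C9 in the reaction as drawn: `CC(C)(C)[CH2:6][CH2:9][N+:7](C)(C)[O-:1]>>CC(C)(C)[CH:6]=[CH2:9].C[N:7](C)[OH:1]`. As drawn, from left to right, this step is a Cope elimination. The reactant, `CC(C)(C)[CH2:6][CH2:9][N+:7](C)(C)[O-:1]`, is an amine oxide: N7 bears two methyl groups, the chain carbon C9 and the negatively charged oxygen O1. C6 is also a methylene carbon, and H6 is one of its two hydrogens. Its other neighbours are C9 and the quaternary carbon of the tert-butyl group. H6 leaves C6 and lands on O1: the C6-H6 bond breaks and the H6-O1 bond forms. The C9-N7 bond breaks in the same step, and C6-C9 rises to a double bond. Two molecules come out. One is the alkene `[CH2:9]=[CH:6]C(C)(C)C`, with a methylene end at C9 and with C6 now bearing one hydrogen beside the tert-butyl group. The other is the hydroxylamine `C[N:7](C)[OH:1]`, in which O1 bears the former H6 and N7 carries no formal charge. Electronic energies in the gas phase, barriers from the reactant at its lowest located minimum; both levels on geometries from B3LYP-D3(BJ)/def2-SVP. The barrier of this step: 28.3 kcal/mol at M06-2X/def2-TZVP; 27.6 kcal/mol at ωB97M-V/def2-TZVP; the move, -0.7 kcal/mol. Eight of ten of the 58 steps of its class computed alike show a move between -1.0 kcal/mol and 0.0 kcal/mol, with a median of -0.7 kcal/mol: this step lies inside that span. Take the barrier at M06-2X/def2-TZVP of a next step computed alike and add the median of its class; the barrier at ωB97M-V/def2-TZVP should lie within 0.7 kcal/mol of that: the sum lay that near in eight of ten or more of the steps counted. For this step the sum of 28.3 kcal/mol and the median is 27.6 kcal/mol; the barrier at ωB97M-V/def2-TZVP is 27.6 kcal/mol, 0.0 kcal/mol away, within the allowance; without the median the distance is 0.7 kcal/mol. The 58 steps counted include this step.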